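`C[C:3]1=[C:4](N)C[C:8](=O)[O:7]1`

Let us put the fork on the whiteboard. All three paths start from the same five-membered ring, `C[C:3]1=[C:4](N)[CH2:5][C:8](=O)O1`, a lactone in which O7 links C3 and the carbonyl carbon C8, C3 is doubly bonded to C4, C4 carries the amino group, and the methylene C5 sits between C4 and C8. In each path C8 gives up one ring neighbour and takes a new one.

In path 3, written `C[C:3]1=[C:4](N)[CH2:5][C:8](=O)O1>>C[C@@:3]1([C:4](N)=[CH2:5])O[C:8]1=O`, the bond C5-C8 breaks and C8-C3 forms. C8 keeps its ring oxygen, and the product `[CH2:5]=[C:4](N)[C@:3]1(C)O[C:8]1=O` holds a three-membered lactone with a vinyl amine arm on C3. In path 2, written `C[C:3]1=[C:4](N)C[C:8](=O)[O:7]1>>C[C:3](=[O:7])[C@:4]1(N)C[C:8]1=O`, the bond C8-O7 breaks and C8-C4 forms. C3-O7 rises to a double bond, C3-C4 drops to a single bond, and the product `C[C:3](=[O:7])[C@:4]1(N)C[C:8]1=O` is a cyclopropanone with an acetyl group and the amino group on C4. Path 1 changes the same bonds as path 2 and ends in `C[C:3](=[O:7])[C:4]1(N)C[C:8]1=O`, drawn with no stereo mark at C4. These two paths are one and the same reaction, which gives both enantiomers, and any gap between their numbers comes only from the shapes of the structures computed, not from the hand or stereo mark drawn. In every path the reacting atoms form a ring of four atoms at the transition state.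

What do we want to know? How far has each bond come at each saddle point? Where does the charge sit on the migrating carbonyl carbon and on the atom it leaves? How high is each barrier?

A word on the bookkeeping: bond orders are Wiberg bond orders in the IAO basis and charges are IAO charges, at B3LYP-D3(BJ)/def2-SVP. We take path 3 to begin with. There C8-C3 has made 57% of its change in bond order at the transition state of path 3, and C5-C8 has made 56% of its change in bond order. As for the sequence, C8-C3 and C5-C8 are about equally far along at the transition state of path 3, and the transition state of path 3 is central. The charges we find are 0.51 e on C8 at the transition state of path 3, -0.41 e on C5 and 0.07 e on C3.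

Now path 2, where oxygen is the atom that C8 leaves. Here C8-C4 has made 45% of its change in bond order at the transition state of path 2, while C8-O7 has made 84% of its change in bond order. In sequence, at the transition state of path 2, C8-O7 is further along than C8-C4, and the transition state of path 2 is late. The atoms carry 0.48 e on C8 at the transition state of path 2, -0.52 e on O7 and -0.07 e on C4.

Path 1 gets the same questions. Here C8-C4 has made 43% of its change in bond order at the transition state of path 1, and C8-O7 has made 87% of its change in bond order. Again at the transition state of path 1, C8-O7 is further along than C8-C4, and the transition state of path 1 is late. Its atoms carry 0.49 e on C8 at the transition state of path 1, -0.53 e on O7 and -0.07 e on C4.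

Now we need energies, and the convention comes once: what follows is electronic energy at ωB97M-V/def2-TZVP on geometries from B3LYP-D3(BJ)/def2-SVP in the gas phase wherever nothing else is named, with each barrier counted from the minimum at the reactant end of the path. The computed barriers stand, in rising order of the barrier in electronic energy above the minimum at the reactant end of the path at ωB97M-V/def2-TZVP//B3LYP-D3(BJ)/def2-SVP in the gas phase: path 1, 55.5 kcal/mol, and path 2, 56.1 kcal/mol, about the same; path 3, 77.6 kcal/mol. Between the carbon shift and the oxygen shift, the barrier in electronic energy above the minimum at the reactant end of the path at ωB97M-V/def2-TZVP//B3LYP-D3(BJ)/def2-SVP in the gas phase of path 3 lies 22.1 kcal/mol above that of path 1.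

How do the product sides lie? The calculation places them in rising order of the reaction energy in electronic energy between the minima at the two ends of the path at ωB97M-V/def2-TZVP//B3LYP-D3(BJ)/def2-SVP in the gas phase: path 3, 31.5 kcal/mol; path 2, 39.0 kcal/mol, and path 1, 39.1 kcal/mol, about the same.

Do the barriers look different at the level of the geometries? Path 3 has a barrier on path 3 of 76.4 kcal/mol in electronic energy above the minimum at the reactant end of the path at B3LYP-D3(BJ)/def2-SVP in the gas phase. Path 2 has a barrier on path 2 of 55.3 kcal/mol in electronic energy above the minimum at the reactant end of the path at B3LYP-D3(BJ)/def2-SVP in the gas phase. Path 1 shows a barrier on path 1 of 54.6 kcal/mol in electronic energy above the minimum at the reactant end of the path at B3LYP-D3(BJ)/def2-SVP in the gas phase.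

That leaves the pair that changes the same bonds. For these two, the barrier in electronic energy above the minimum at the reactant end of the path at ωB97M-V/def2-TZVP//B3LYP-D3(BJ)/def2-SVP in the gas phase of path 2 and that of path 1 lie 0.6 kcal/mol apart, which counts as about the same. As for a verdict between them, path 1 and path 2 are the same reaction, so there is no winner to name.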